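On seeing `C[BH-:9](C)[O+:6]=[C:3](C)CC1CCC1>>C[B:9](C)[O:6][C@H:3](C)CC1CCC1`, the forecaster reasoned that the formal charges on boron and oxygen would vanish as H9 moved. The step drawn here, read from left to right, is a hydride shift from boron to carbon in the Lewis adduct of a borane and a carbonyl compound.

In the structure on the left, B9 carries two methyl groups and H9 and is bound to O6, with a formal negative charge on boron and a formal positive charge on oxygen. O6 is joined by a double bond to C3, and C3 bears a methyl group and a cyclobutylmethyl group. On the right, the H9-C3 bond forms, the B9-H9 bond breaks and C3-O6 drops to a single bond. B9 keeps its two methyl groups and its link to O6, C3 keeps its two carbon substituents, and the product is drawn without formal charges. The methyl groups and the cyclobutylmethyl group are drawn alike on both sides.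

From these drawings the forecaster argued that a charge-separated pair would collapse into strong neutral bonds. It expected a strongly exothermic step. It inferred that the transition state should therefore lie early. The forecaster pictured the B9-H9 bond as stretched only somewhat beyond its normal length. It pictured the forming H9-C3 bond as still long at that point. The forecaster thought the hydrogen would have to pass at a bent angle, and that this should add to the barrier. It judged that the methyl groups and the cyclobutylmethyl group should not raise the barrier much. The cyclobutyl ring was thought to lie remote from the reacting atoms. The forecaster concluded that C3 should accept the hydride readily and that the transfer should be facile. It guessed a figure for the barrier and a distance for each of the two bonds to H9.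

The discussion now turns to the calculation, and it is confined to this one step. The computed path has a saddle point with a single imaginary frequency of 321i cm-1, and the path runs in one stage. What moves in that mode? Of the stretching of the two forming and breaking bonds in the imaginary mode, H9-C3 makes up 98%, and of the stretching of the two forming and breaking bonds in the imaginary mode, B9-H9 makes up 2%.

How long are the two bonds to H9 at the top of the climb? The path opens with B9-H9 at 1.23 Å at the reactant end of the path. The optimised structure then has B9-H9 at 1.26 Å at the transition state. The forecast of 1.38 Å for B9-H9 is 0.12 Å longer than the calculated value. On the carbon side, the same structure has H9-C3 at 1.97 Å. The forecast of 1.45 Å for H9-C3 is 0.52 Å shorter than the calculated value. The path closes with H9-C3 at 1.10 Å at the product end of the path.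

The energies of the step come next, and they need a convention. Unless something else is named, an energy here is an electronic energy at ωB97M-V/def2-TZVP on geometries from B3LYP-D3(BJ)/def2-SVP in the gas phase, and a barrier is counted from the minimum at the reactant end of the path. The overall balance of the step is a reaction energy of -39.9 kcal/mol in electronic energy between the minima at the two ends of the path at ωB97M-V/def2-TZVP//B3LYP-D3(BJ)/def2-SVP in the gas phase. How high is the climb? The barrier in electronic energy above the minimum at the reactant end of the path in the gas phase, always with the saddle point and the minima on both sides as optimised at B3LYP-D3(BJ)/def2-SVP, comes to 12.1 kcal/mol at B3LYP-D3(BJ)/def2-SVP, 12.0 kcal/mol at B3LYP-D3(BJ)/def2-TZVP, 11.5 kcal/mol at M06-2X/6-311+G(d,p), 12.5 kcal/mol at ωB97X-D/def2-SVP and 11.5 kcal/mol at ωB97M-V/def2-TZVP. The blind forecast of 11.0 kcal/mol for the barrier in electronic energy above the minimum at the reactant end of the path at ωB97M-V/def2-TZVP//B3LYP-D3(BJ)/def2-SVP in the gas phase lies 0.5 kcal/mol under the calculated value and counts as a hit.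

A surrounding continuum is a separate question. Going from the gas phase to the SMD (solvation model based on density) continuum model of toluene at B3LYP-D3(BJ)/def2-SVP, in electronic energy, raises the barrier, counted from the reactant at its lowest located minimum, by 1.7 kcal/mol. Next, going from the gas phase to the SMD (solvation model based on density) continuum model of acetonitrile at B3LYP-D3(BJ)/def2-SVP, in electronic energy, raises the barrier, counted from the reactant at its lowest located minimum, by 3.3 kcal/mol.

The electronic structure at the top of the climb remains to be described. By bond order is meant the Wiberg bond order in the IAO basis, by charge the IAO charge, at B3LYP-D3(BJ)/def2-SVP. The atom that H9 leaves has 0.08 e on B9 at the reactant end of the path and then 0.14 e on B9 at the transition state. H9 itself has -0.07 e on H9 at the reactant end of the path and then -0.03 e on H9 at the transition state. The atom that receives it has 0.42 e on C3 at the reactant end of the path and then 0.45 e on C3 at the transition state. The migrating hydrogen is bound with a bond order of 0.09 for H9-C3 and a bond order of 0.81 for B9-H9. The two bonds to O6 have a bond order of 1.44 for C3-O6 and a bond order of 0.48 for B9-O6. H9-C3 stands at 9% of its change in bond order, and B9-H9 stands at 14% of its change in bond order. On average the two forming and breaking bonds stand at 12% of their change in bond order. Where the saddle point lies along the path is the remaining question. The blind forecast that the transition state would be early holds: the saddle point is early.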